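How high is the barrier when this ring radical adds to methyl acrylate, and how long is the forming bond at the saddle point?

Let us begin with what the forecaster had. It could see the two structures and the bonds that change, and it could see no number from the calculation. The step is drawn as `[CH:9]1Cc2n(Cc3ccccc3)cnc2C[N:4]1C(=O)/C=C/c1ccccc1.C(=O)([CH:6]=[CH2:7])OC>>c1ccc(/C=C/C(=O)[N:4]2Cc3c(C[C@@H:9]2[CH2:7][CH:6]C(=O)OC)n(cn3)Cc2ccccc2)cc1`. The step is an addition of a carbon radical to an alkene with an acceptor group. Look at the labels. C9 is the ring carbon bonded to N4, and the radical sits there on the left side. C7 is the methylene end of the methyl acrylate, and C6 carries the ester group. In the product C9-C7 is a new bond, and the radical sits on C6.

The forecaster reasoned that the lone pair on N4 would donate into the singly occupied orbital at C9, and that the ester group would lower the acceptor orbital of the alkene. This polar match should ease the addition. The forecaster thought that the cinnamoyl carbonyl would tie up part of that lone pair, and that the radical would be somewhat less reactive. It also expected a cost from pyramidalisation at C9, and it expected some hindrance from the ring methylene and the amide group. The forecaster reasoned that the attraction between the partners in the gas phase would be partly lost at the saddle point, and that this would raise the barrier. From these points the forecaster inferred a figure for the barrier.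

The forecaster expected an early transition state because the step looked exothermic and fairly easy. It reasoned that the forming bond should therefore stay long. It argued that the polar match and the radical stabilised at C6 would make that bond slightly longer, and that the hindered secondary centre would make it no shorter.

Now to the calculation. The scale is gas-phase electronic energy, from the complex of the two partners. The origin of geometries and energies is a neural network potential named OrbMol v2.

For this addition the calculation finds a barrier of 4.2 kcal/mol. The blind guess of 9.0 kcal/mol for the barrier lay 4.8 kcal/mol too high. The energy of the whole step comes out as a reaction energy of -18.7 kcal/mol from one end of the path to the other. A single conformer and arrangement of the partners was followed, and a lower one may exist.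

Next, the geometry, beginning with the double bond of the acrylate. It shows a C7-C6 length of 1.33 Å at the reactant end, then a C7-C6 distance of 1.36 Å in the transition state, then a C7-C6 distance of 1.48 Å in the path's last minimum. The ring bond at the radical carbon has N4-C9 at 1.38 Å at the reactant end of the path, then an N4-C9 distance of 1.39 Å in the transition structure, then an N4-C9 distance of 1.47 Å at the product end. Now the new bond, which you asked about. The product has C9-C7 of length 1.56 Å in the path's last minimum. The saddle point shows C9-C7 at 2.24 Å at the transition state, and the forecast of 2.29 Å for C9-C7 turned out 0.05 Å too long. The potential imitates ωB97M-V with def2-TZVPD.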